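The forecaster thought that the methyl radical in `O(CC1CCCCC1)c1c(C(=O)/C=C/c2ccccc2)[c:8](O)[cH:5][cH:9]c1.[CH3:1]>>C(OC1C=[CH:9][C@H:5]([CH3:1])[C:8](C=1C(/C=C/c1ccccc1)=O)O)C1CCCCC1` should reach C5 easily, since that ring carbon carries only a hydrogen. It thought the cyclohexylmethoxy group and the enone side chain would stay far from the attack. As drawn, the step is an attack of a small carbon radical at a ring carbon of a six-membered aromatic ring.

The forecaster reasoned that the price would be part of the ring's aromatic character, and it expected the growing carbon-carbon bond to pay some of that back. The forecaster reasoned that the adduct radical should be centred on C8 and, mistakenly, that it should spread its spin into the acyl group and the styryl part; that side chain sits meta to C5, and the spin spreads instead to C9 and the alkoxy-bearing carbon. It thought the hydroxyl group on C8 would help further. The forecaster judged that a slightly nucleophilic radical would suit an electron-poor, acyl-bearing ring, but was probably mistaken about this ring, which its hydroxyl and alkoxy donors should make electron-rich. It expected the enthalpic barrier to sit somewhat under that of methyl adding to plain benzene. The forecaster reasoned that joining the partners would carry an entropy penalty, and it expected the free energy barrier to stand well above the enthalpic one.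

For the forming bond, the forecaster reasoned that a step releasing energy should have an early transition state, with C5-C1 long at that point. It expected the distance to be close to that of other methyl additions to arenes, or a touch beyond.

Now the calculation. Behind both geometries and energies stands OrbMol v2, a neural network potential. Here gas-phase free energy (1 atm, 298 K, low modes treated after Grimme) is meant, counted from the separated molecules.

The energy comes first. Methyl addition at C5 has a 19.4 kcal/mol barrier. The blind forecast of 16.0 kcal/mol for the barrier lies 3.4 kcal/mol under the calculated value. For the whole step there is a reaction energy of -4.5 kcal/mol between the separate, relaxed molecules of the two sides. The barrier belongs to one starting conformer.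

Next, the geometry around the attacked carbon. Two ring bonds meet at C5, namely C8-C5 and C5-C9, and each drops to a single bond in the drawn product. The optimised structures give a C8-C5 separation of 1.40 Å at the path's reactant end, C8-C5 measuring 1.42 Å at the saddle and C8-C5 measuring 1.50 Å in the path's last minimum. The other ring bond comes with C5-C9 at 1.38 Å at the path's reactant end, C5-C9 measuring 1.40 Å at the saddle point and C5-C9 measuring 1.49 Å at the path's end. The bond that forms shows a C5-C1 length of 1.54 Å at the end of the path and C5-C1 measuring 2.20 Å at the saddle point. The forecast of 2.28 Å for C5-C1 is 0.08 Å longer than the calculated value. The potential mimics ωB97M-V/def2-TZVPD. The energy of the separated reactants was raised by four tenths of a kcal/mol, to agree with DFT on related steps.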